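`COC(=O)[N-:1]/[N+:7](C)=[N:3]/C.CO[C:6]#[C:5]C`

Five atoms make up the ring in which the bonds change at the saddle point of this step: three nitrogens, N1, N7 and N3, and two carbons, C5 and C6. The reaction as drawn is `COC(=O)[N-:1]/[N+:7](C)=[N:3]/C.CO[C:6]#[C:5]C>>COC(=O)[N:1]1[N:7](C)[N:3](C)[C:5](C)=[C:6]1OC`. The step drawn here, read from left to right, is a 1,3-dipolar cycloaddition of an azimine to an alkyne.

The azimine `C/[N:3]=[N+:7](\C)[N-:1]C(=O)OC` contains a chain of three nitrogen atoms. N1, at one end of the chain, carries the formal negative charge and a methoxycarbonyl group, attached through its carbonyl carbon. N7, in the middle, carries the formal positive charge and a methyl group. N3, at the other end, carries a second methyl group and is joined to N7 by a double bond. The partner `C[C:5]#[C:6]OC` is an alkyne with a different group at each end of its triple bond: C5 bears a methyl group, and C6 bears a methoxy group, attached through its oxygen. Each of the five reacting atoms therefore bears exactly one substituent: three methyl groups, one methoxy group and one methoxycarbonyl group.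

The drawn structures fix which atoms meet. Two bonds form: N3-C5 joins the methylated end of the nitrogen chain to the methyl-bearing alkyne carbon, and N1-C6 joins the acylated end to the methoxy-bearing carbon. N3-N7 drops to a single bond, and C5-C6 drops to a double bond. N7-N1 is drawn as a single bond on both sides of the reaction, and the drawn structures show no bond that breaks. The product `COC(=O)[N:1]1[C:6](OC)=[C:5](C)[N:3](C)[N:7]1C` is a neutral ring, drawn with no formal charges, which runs from N1 through N7, N3, C5 and C6 and back to N1. Every substituent stays on its original atom. In the product, the methoxy group on C6 and the methoxycarbonyl group on N1 sit on neighbouring ring atoms, as do the methyl groups on C5 and N3, while the double bond of the ring lies between the two carbons.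

At B3LYP-D3(BJ)/def2-SVP in the gas phase: electronic energies, counted from the complex of the two partners; a bond's progress is the share made of its change in Wiberg bond order between the path's two ends. This step's barrier is 17.0 kcal/mol and its reaction energy -50.3 kcal/mol. The saddle point in numbers: N3-C5 2.17 Å (bond order 0.32) and N1-C6 2.31 Å (bond order 0.24). There the two forming bonds have come 27% of their way on the mean; in its class, 158 steps computed alike, the median is 30% and eight of ten lie between 28% and 32%: this step lies at the lower edge of that span, within a point of its end. Halved at the median of their reaction energies, -51.5 kcal/mol, these steps show a median of 29% at the saddle points of the more downhill half and of 30% in the other half: within a point of each other: in this class the two halves do not part; this step is of the less downhill half. Beside two other classes computed alike, from the most downhill on, each with its median reaction energy and the median of how far the bonds have come at its saddle points: this step's class, 158 steps: -51.5 kcal/mol, 30%; a 1,3-dipolar cycloaddition of an azide to an alkene, 434 steps: -21.0 kcal/mol, 35%; a [1,7]-sigmatropic hydrogen shift, 67 steps: -3.7 kcal/mol, 49%. Within 2 points of the median of this step's class: there lie eight of ten or more of its steps, and so much a next step of the class has to allow for.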